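`CC(=O)[CH:2]=[N+:1]=[N-:9].CS(=O)(=O)[C:5]#[N:3]>>CC(=O)[C@H:2]1[N:1]=[N:9][N:3]=[C:5]1S(C)(=O)=O`

`CC(=O)[CH:2]=[N+:1]=[N-:9].O=S(=O)(c1ccc(Cl)cc1)[C:5]#[N:3]>>CC(=O)[C@@H:2]1[N:1]=[N:9][N:3]=[C:5]1S(=O)(=O)c1ccc(Cl)cc1`

Taken from left to right as drawn, each of the two reactions is a 1,3-dipolar cycloaddition of a diazo compound to a cyano group.

Same in the methyl member and the 4-chlorophenyl member: the diazo compound on the left-hand side, with an acetyl group on C2 and the chain C2, N1, N9, the formal plus charge on N1 and the formal minus charge on N9. Its partner on the left is a sulfonyl cyanide in both: the cyano carbon C5 is triple-bonded to N3 and singly bonded to sulfur. The right-hand side of each member is one molecule, built around a five-membered ring of C2, N1, N9, N3 and C5, with no formal charges left. New on the right: C2-C5 forms and N9-N3 forms, and these two bonds close the ring. C2-N1 drops to a single bond and C5-N3 drops to a double bond, so no bonded pair of atoms on the left ends up separated.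

The one changed group is methyl in the methyl member and 4-chlorophenyl in the 4-chlorophenyl member. On both sides of the reaction it stands on the sulfur, and the sulfur stands on C5: on the left that carbon belongs to the cyano group, on the right to the ring. So the group sits further off, with the sulfur between it and C5, the nearest atom whose bonds change.

The reaction energies compared are electronic ones, from the single level B3LYP-D3(BJ)/def2-SVP; the four numbers rest on the structures optimised in the gas phase; a reaction energy is, for both members, the difference between the separate, relaxed molecules of the two sides, left-hand side subtracted from right-hand side; reaction energies are ranked with their signs, the more negative being the lower, and not ranked at 1.0 kcal/mol or less apart. In the gas phase the reaction energy of the methyl member is -14.4 kcal/mol and that of the 4-chlorophenyl member -13.3 kcal/mol; the difference comes to 1.1 kcal/mol, and the lower value belongs to the methyl member. In a conductor-like polarizable continuum model of acetonitrile, -11.9 kcal/mol is computed as the reaction energy of the methyl member, -11.8 kcal/mol as that of the 4-chlorophenyl member; with a difference of 0.1 kcal/mol no lower member is named. Subtracting the methyl member's reaction energy from the 4-chlorophenyl member's gives the energy of a formal exchange: the 4-chlorophenyl member's reaction forwards, the methyl member's backwards. Putting the conductor-like model of acetonitrile in place of the gas phase shifts the methyl member's reaction energy by +2.5 kcal/mol and the 4-chlorophenyl member's by +1.5 kcal/mol; the difference reads +1.1 kcal/mol in the gas phase and +0.1 kcal/mol in the conductor-like model of acetonitrile and so changes by 1.0 kcal/mol. Within the class (50 counted pairs from 40 reactions), a reaction energy shifts by 1.5 kcal/mol in the median, a difference by 1.0 kcal/mol (sizes only); eight in ten differences change by 2.4 kcal/mol at most; of 41 pairs with a lower member in the gas phase, that member is still the lower in the conductor-like model of acetonitrile in 29, the other one in 1, and the call is too close in 11; this pair was itself counted for the class. If a pair is a new one of this class, the difference in the conductor-like model of acetonitrile can be put equal to the one in the gas phase, a rule that is off by 2.4 kcal/mol or less eight times out of ten; the ranking is kept in 29 of 41 ranked pairs; one reaction energy alone shifts by 1.5 kcal/mol in the median, more than the 1.0 kcal/mol of a difference but short of double; the 2.4 kcal/mol reflects how the differences scatter, not how accurate the continuum model is. This pair's own difference changes by 1.0 kcal/mol between the two settings, within the rule's 2.4 kcal/mol; the ranking that can be given in the gas phase, with the methyl member lower, is too close to call in the conductor-like model of acetonitrile.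

How often such an estimate holds was counted on some computed cases of the class; for further cases it may hold less often.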